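Where do the bonds change in this step? In a ring of six reacting atoms at the saddle point, and you can pick those atoms out of the drawing: `[H]/[N:1]=[CH:9]\NC.O=[CH:4][CH2:3][NH2:7]>>[NH:7]=[CH2:3].CN[CH:9]([NH2:1])[CH:4]=O`. What changes in this step is this: a carbon-carbon bond forms, a hydrogen-nitrogen bond forms, a carbon-carbon bond breaks, a hydrogen-nitrogen bond breaks, a carbon-nitrogen single bond becomes a double bond and a carbon-nitrogen double bond becomes a single bond; the class of this step holds steps that start from two molecules, taken from a public data set and computed anew, that share one pattern of such changes with it. In the steps of one class the same bonds change and the same ones share an atom; the members have at most 10 non-hydrogen atoms.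

Now take the two molecules in turn. What is the molecule on the left? It is a small amidine: C9 carries one hydrogen and a methylamino group, and a double bond joins it to N1, which carries one hydrogen of its own. Its partner is an amino aldehyde: C4 is the aldehyde carbon, with its oxygen and one hydrogen; C3 is a methylene group between C4 and N7; and N7 is an amine nitrogen with two hydrogens, one of them H7.

Which bonds are at stake? C3-C4 breaks and C4-C9 forms. N7-H7 breaks and H7-N1 forms. In the same step, C3-N7 rises to a double bond and C9-N1 drops to a single bond.

What comes out? Two molecules. One is an imine, with two hydrogens on C3 and one on N7. In the other, C9 now bears the formyl group of C4 and an amino group whose nitrogen N1 holds the former H7.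

The two barriers told here count from the separated molecules; in this class two molecules meet at the saddle point; all at B3LYP-D3(BJ)/def2-SVP in the gas phase, the geometries and harmonic frequencies too. Vibrations keep half a quantum each even at absolute zero: the zero-point energy; its change on the way to the saddle point goes into the barrier. A correction of -1.3 kcal/mol leads from this step's barrier of 59.6 kcal/mol in electronic energy to 58.3 kcal/mol with zero-point energy. In the 91 steps counted for this class the median correction is -1.6 kcal/mol, four in five from -3.0 kcal/mol to -0.1 kcal/mol; this step's correction lies inside that range. For a further step of the class: its electronic barrier less 1.6 kcal/mol, margin 1.5 kcal/mol: enough in at least four of five counted steps. On this step the rule predicts 58.0 kcal/mol, the calculation finds 58.3 kcal/mol, 0.3 kcal/mol away, inside the margin. With the geometries unchanged, a better level, ωB97M-V/def2-TZVP, gives this step an electronic barrier of 71.2 kcal/mol.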